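Two structures stand side by side: `FC(F)(F)c1ccc([S@@:3]([CH2:8][CH:1]=[CH2:2])=[O:4])cc1>>FC(F)(F)c1ccc([S:3][O:4][CH2:2][CH:1]=[CH2:8])cc1`. The forecaster thought of one concerted thermal shift that would pass through no intermediate and would build no charge separation beyond that already carried by the sulfur-oxygen bond. The step drawn here, read from left to right, is a [2,3]-sigmatropic rearrangement of an allylic sulfoxide or selenoxide (the Mislow-Evans type).

On the left, S3 carries O4, the aryl ring and C8, and C8 is joined through C1 to C2 of the terminal double bond. On the right, O4 links S3 to C2, and the double bond lies between C1 and C8. C8-S3 breaks and C2-O4 forms. C2-C1 drops to a single bond, C1-C8 rises to a double bond, and S3-O4 drops to a single bond. The reacting atoms S3, O4, C2, C1 and C8 form a ring of five atoms.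

The forecaster reasoned that this path would be cyclic and fairly tight. It reasoned that the entropy cost should be small, and it inferred a value for the barrier from these points. The forecaster argued that the trifluoromethyl group should draw electron density from the ring and leave sulfur somewhat poorer in electrons. That should make the sulfur-carbon bond easier to loosen and should bring the barrier down somewhat. The effect was thought to be small, since it would have to pass through the ring. The forecaster expected the forming carbon-oxygen bond to be still long at the transition state. It expected the breaking carbon-sulfur bond to be clearly stretched from its normal length. The forecaster reasoned that bond breaking to large, soft sulfur should run further along than bond making to oxygen. The forecaster concluded that the transition state would be central, with both bonds partly changed and the double bond partway along the chain.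

Energies are given in free energy (low modes after Grimme, 1 M) at ωB97M-V/def2-TZVP//B3LYP-D3(BJ)/def2-SVP in the gas phase and a barrier is counted from the minimum at the reactant end of the path, unless something else is named. The calculation gives a 23.4 kcal/mol barrier at ωB97M-V/def2-TZVP//B3LYP-D3(BJ)/def2-SVP in the gas phase, in free energy (low modes after Grimme, 1 M), above the minimum at the reactant end of the path. The blind forecast of 23.0 kcal/mol for the barrier in free energy (low modes after Grimme, 1 M) above the minimum at the reactant end of the path at ωB97M-V/def2-TZVP//B3LYP-D3(BJ)/def2-SVP in the gas phase lies 0.4 kcal/mol under the calculated value and counts as a hit. Across the whole step, the computed profile has a reaction energy of -0.1 kcal/mol at ωB97M-V/def2-TZVP//B3LYP-D3(BJ)/def2-SVP in the gas phase, in free energy (low modes after Grimme, 1 M), between the minima at the two ends of the path.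

The geometry comes next, beginning with the bond to sulfur. The sulfoxide has C8-S3 at 1.90 Å at the reactant end of the path, and the optimised saddle point has C8-S3 at 2.48 Å at the transition state. The forecast of 2.45 Å for C8-S3 is 0.03 Å shorter than the calculated value and counts as a hit. At the other end of the ring, the same saddle point has C2-O4 at 2.13 Å. The forecast of 2.05 Å for C2-O4 is 0.08 Å shorter than the calculated value and counts as a hit. The new bond ends with C2-O4 at 1.44 Å at the product end of the path.

Lengths alone leave open how the electrons are shared out over the ring. Bond orders are Wiberg bond orders in the IAO basis and charges are IAO charges, at B3LYP-D3(BJ)/def2-SVP. The saddle point carries a bond order of 0.33 for C2-O4 at the transition state and a bond order of 0.33 for C8-S3. Within the allyl chain stand a bond order of 1.47 for C1-C8 and a bond order of 1.49 for C2-C1. The link between sulfur and oxygen has a bond order of 1.18 for S3-O4.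

The charges are read in pairs, each atom in the sulfoxide beside the same atom at the saddle point. Sulfur has 1.04 e on S3 at the reactant end of the path and 0.71 e on S3 at the transition state. Oxygen has -0.86 e on O4 at the reactant end of the path and -0.70 e on O4 at the transition state. The methylene carbon bonded to sulfur has -0.37 e on C8 at the reactant end of the path and -0.27 e on C8 at the transition state. The terminal carbon of the double bond has -0.27 e on C2 at the reactant end of the path and -0.17 e on C2 at the transition state.

What remains is the position of the saddle point on the path. C2-O4 stands at 33% of its change in bond order, and C8-S3 stands at 58% of its change in bond order. The two forming and breaking bonds have made 46% of their change in bond order on average, and the calculation has a synchronicity of 0.73 at the transition state. The path has a single stage, and at the transition state, C2-O4 is less advanced than C8-S3. The blind forecast that the transition state would be central holds: this is a central transition state. By experiment, the equilibrium between an allylic sulfoxide and its sulfenate usually lies on the side of the sulfoxide.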